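You asked me this: if someone sees only the drawn structures of this step, how close can they get to its barrier, its changing bond lengths and the look of its transition state?

Let us begin with what the forecaster could see. It had the two structures, the bonds that change, the level, the medium and what was asked, and it saw no number of the calculation. Here is the reaction as it was drawn: `[H]/N=[CH:1]\C.[H]/[N:4]=[C:6](C)\[N:3]=[N:2]\[H]>>[H]/N=[C:1](\C)[C:6]1(C)[NH:4][N:3]1[NH2:2]`. Partner A is `[H]/N=[CH:1]\C`, which bears C1 and H1, and partner B is `[H]/[N:4]=[C:6](C)\[N:3]=[N:2]\[H]`, which bears N2, N3, N4 and C6.

Take your time and follow the labels across the arrow. On the left, C1 carries H1. On the right, C1 is joined to C6, and the former H1 sits on N2. The C1-H1 bond breaks, while C6-C1, N2-H1 and N3-N4 form, so three bonds form and one breaks. N3-N2 drops to a single bond, and so does C6-N4. The new N3-N4 bond closes a three-membered ring with C6, and N2 hangs on that ring as an amino group at N3. C1 keeps its methyl group and its doubly bonded nitrogen.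

The forecaster reasoned that four bonds changing through one saddle would be costly. The forecaster judged that C1-H1 would be a strong bond with nothing beside it to activate it. It expected the three-membered ring of the product to make the step endothermic in electronic energy. It reasoned that such a step would place the transition state late, with C1-H1 already long and C6-C1 already short. From this the forecaster guessed a barrier height and a length for each of C6-C1 and C1-H1, and it guessed that the whole saddle would be late.

Now we can turn to the calculation, and geometry comes first. At the transition state the reacting atoms form a ring of six atoms. The product of the step has a C6-C1 distance of 1.51 Å at the product end of the path, and the optimised transition state has a C6-C1 distance of 2.02 Å at the transition state. The forecast of 2.05 Å for C6-C1 is 0.03 Å longer than the calculated value and counts as a hit. Turning to the bond that the hydrogen leaves, the reactant has a C1-H1 distance of 1.10 Å at the reactant end of the path, and the transition state has a C1-H1 distance of 1.57 Å at the transition state. The forecast of 1.40 Å for C1-H1 is 0.17 Å shorter than the calculated value. Two forming bonds remain, and the transition state has an N2-H1 distance of 1.15 Å and an N3-N4 distance of 2.29 Å. The product has an N2-H1 distance of 1.03 Å at the product end of the path and an N3-N4 distance of 1.51 Å.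

What does it cost to reach that geometry? Barriers are counted from the separated molecules; unless something else is named they are given in electronic energy, in the gas phase, at ωB97M-V/def2-TZVP//B3LYP-D3(BJ)/def2-SVP. The calculation arrives at a barrier in electronic energy above the separated molecules at ωB97M-V/def2-TZVP//B3LYP-D3(BJ)/def2-SVP in the gas phase that comes to 67.7 kcal/mol. The blind forecast of 62.0 kcal/mol for the barrier in electronic energy above the separated molecules at ωB97M-V/def2-TZVP//B3LYP-D3(BJ)/def2-SVP in the gas phase lies 5.7 kcal/mol under the calculated value.

Next, look at the orbitals of the separate molecules. Partner A has the HOMO of partner A at -7.1 eV at B3LYP-D3(BJ)/def2-SVP and the LUMO of partner A at 0.0 eV at B3LYP-D3(BJ)/def2-SVP. Partner B has the HOMO of partner B at -6.7 eV at B3LYP-D3(BJ)/def2-SVP and the LUMO of partner B at -2.4 eV at B3LYP-D3(BJ)/def2-SVP. Across the two partners, the gap from the HOMO of partner A to the LUMO of partner B at B3LYP-D3(BJ)/def2-SVP, 4.7 eV, is smaller than the gap from the HOMO of partner B to the LUMO of partner A at B3LYP-D3(BJ)/def2-SVP, 6.7 eV.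

Lengths are one measure of a bond, and the electrons give another. Bond orders are Wiberg bond orders in the IAO basis and charges are IAO charges, at B3LYP-D3(BJ)/def2-SVP. Start with the two ends of the hydrogen transfer. H1 carries 0.13 e on H1 at the reactant end of the path and 0.22 e on H1 at the transition state. For N2, the same two points give -0.26 e on N2 at the reactant end of the path and -0.18 e on N2 at the transition state. Between the molecules, the saddle point has a net charge of -0.01 e on partner A at the transition state and a net charge of 0.01 e on partner B at the transition state.

With that settled, you can ask how far each bond has come. The two bonds at the migrating hydrogen show a C1-H1 bond order of 0.25 at the transition state and an N2-H1 bond order of 0.62. The two new bonds between heavier atoms show a C6-C1 bond order of 0.46 and an N3-N4 bond order of 0.27. The two bonds drawn double in partner B show an N3-N2 bond order of 1.69 and a C6-N4 bond order of 1.44. Expressed as progress, C1-H1 stands at 72% of its change in bond order, and N2-H1 stands at 69% of its change in bond order. For the heavier atoms, C6-C1 stands at 48% of its change in bond order, and N3-N4 stands at 22% of its change in bond order.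

Now follow the motion itself. Along the path C1-H1 and N2-H1 change together, and along the path C6-C1 changes before N3-N4. As for its overall form, the path runs in two stages through a single transition state, with no minimum between them. The four forming and breaking bonds have made 53% of their change in bond order on average at the transition state. The blind forecast that the transition state would be late does not hold: the transition state is central.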